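`C[C:5]([CH3:4])=[C:8](C)[CH-:6][N+:2]#[C:3]C#N>>C[C:5](=[CH2:4])/[C:8](C)=[CH:6]\[N:2]=[CH:3]\C#N`

`C[C:5]([CH3:4])=[C:8](C)[CH-:6][N+:2]#[C:3]c1c(F)c(F)c(F)c(F)c1F>>C[C:5](=[CH2:4])/[C:8](C)=[CH:6]\[N:2]=[CH:3]\c1c(F)c(F)c(F)c(F)c1F`

The two reactions shown share their class: either one, taken from left to right as drawn, is a [1,6] shift of hydrogen from a methyl group, cis to the dipole on the far carbon of the vinyl group, to the nitrile carbon of a C-vinyl nitrile ylide, giving a 2-azatriene.

The single change between the cyano member and the pentafluorophenyl member is the group on C3: a cyano group in the one, a pentafluorophenyl group in the other. That group is attached directly to C3, an atom whose bonds change, and it stands there on both the left-hand and the right-hand side. The ring of the pentafluorophenyl group has six carbons, one bonded to C3 and the other five each carrying a fluorine. The left-hand side of each reaction is a nitrile ylide: C6 carries a negative formal charge, N2 a positive one, and N2 is triple-bonded to C3. C6 is joined to C8, C8 is double-bonded to C5, and C5 carries a methyl carbon, C4, which holds H4. The right-hand side of each reaction is a chain with no formal charges. The new H4-C3 bond forms there, and the H4-C4 bond is gone. C4-C5 rises to a double bond, giving a methylene end. C8-C6 rises to a double bond. C5-C8 drops to a single bond. The nitrogen and C3, triple-bonded on the left-hand side, are double-bonded on the right-hand side. C4 stands at the opposite end of the chain from the changed group.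

Lower means more negative or less positive, and a lower member is named only where the two differ by more than 1.0 kcal/mol; the four numbers rest on the structures optimised at B3LYP-D3(BJ)/def2-SVP; only the level changes; the reaction energies stay electronic and in the gas phase; both reaction energies are defined alike: the difference between the reactant and the product, each at its lowest located minimum, with the left-hand side subtracted.

The reaction energies at B3LYP-D3(BJ)/def2-SVP are -20.3 kcal/mol (the cyano member) and -25.5 kcal/mol (the pentafluorophenyl member): the pentafluorophenyl member is lower in reaction energy by 5.2 kcal/mol.

At B3LYP-D3(BJ)/def2-TZVP the cyano member shows a reaction energy of -21.1 kcal/mol, the pentafluorophenyl member one of -25.6 kcal/mol; the pentafluorophenyl member's reaction energy is the lower of the two, by 4.5 kcal/mol.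

Run the pentafluorophenyl member's reaction forwards and the cyano member's backwards, on paper: the energy of that exchange is the pentafluorophenyl member's reaction energy less the cyano member's.

The shifts from B3LYP-D3(BJ)/def2-SVP to B3LYP-D3(BJ)/def2-TZVP are -0.8 kcal/mol (the cyano member) and -0.1 kcal/mol (the pentafluorophenyl member); the difference reads -5.2 kcal/mol at B3LYP-D3(BJ)/def2-SVP and -4.5 kcal/mol at B3LYP-D3(BJ)/def2-TZVP and so changes by 0.7 kcal/mol.

Within the class (123 counted pairs from 113 reactions), one reaction energy shifts by 0.7 kcal/mol and a pair's difference by 0.4 kcal/mol (median sizes); in eight pairs out of ten the difference changes by 0.7 kcal/mol at most; ranking is possible at B3LYP-D3(BJ)/def2-SVP for 88 pairs: at B3LYP-D3(BJ)/def2-TZVP the ranking comes out the same in 77, opposite in none, too close to call in 11; this pair is one of the pairs counted for the class.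

For one more pair from the class, no correction is applied: the difference at B3LYP-D3(BJ)/def2-SVP is taken over at B3LYP-D3(BJ)/def2-TZVP, and eight times out of ten that misses by 0.7 kcal/mol or less; of the 88 ranked pairs the ranking survives in 77; for a single reaction energy the median shift is 0.7 kcal/mol: above a difference's 0.4 kcal/mol, yet under twice that; whether either level is right in itself, these counts do not say.

Carried over unchanged, this pair's difference would be off by 0.7 kcal/mol, within the 0.7 kcal/mol allowed; the ranking is the same both times: the pentafluorophenyl member lies lower at B3LYP-D3(BJ)/def2-SVP and at B3LYP-D3(BJ)/def2-TZVP.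

How often such an estimate holds was counted on some computed cases of the class; for further cases it may hold less often.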